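In the step below, which hydrogen stands nearer its new oxygen at the saddle point?

Here is the reaction as drawn: `FC(F)(CO[C@@:10]([O-:2])([NH+:6]1CCCC1)[C@@H](N/C=C1/C(=NN(C1=O)c1ccccc1)c1ccccc1)CSC)F.c1ccc[nH:5][c:7]1=[O:4]>>N1(C(/C(C(c2ccccc2)=N1)=C\N[C@H]([C@@:10]([N:6]1CCCC1)([OH:2])OCC(F)(F)F)CSC)=O)c1ccccc1.[OH:4][c:7]1cccc[n:5]1`

The change drawn is a proton relay via 2-pyridone that turns a zwitterionic tetrahedral adduct into the neutral one.

Begin with the left side. What sits on C10 in the substrate? You find four groups: O2 with a formal negative charge, the ring nitrogen N6 with a formal positive charge and its hydrogen H6, the oxygen of the trifluoroethoxy group, and the carbon that carries the rest of the chain. N6 belongs to a five-membered ring. Now the pyridone. Its six-membered ring holds N5, which bears H5, and next to N5 stands C7, which is doubly bonded to O4.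

Now compare the right side. O2 bears the former H5, N6 is neutral, and O4 bears the former H6, while N5 has lost its hydrogen. Which bonds have to change, then? O2-H5 forms and H6-O4 forms; N6-H6 breaks and N5-H5 breaks. The partners trade two hydrogens, and O4-C7, drawn double on the left, falls to a single bond on the right. Two questions stay open. Where does each hydrogen stand between its two atoms at the saddle point? And how high does the barrier lie?

Take the oxygen side of the transition state. O2-H5 at the saddle, 1.33 Å, is longer than H6-O4, 1.10 Å. That answers our opening question, and H6 is the hydrogen in question. On the nitrogen side, N5-H5 at the saddle point, 1.18 Å, is shorter than N6-H6, 1.43 Å. What do the same kinds of bond look like on either side of the saddle point? Of the two bonds that break, the computation returns an N6-H6 length of 1.05 Å at the reactant end of the path and N5-H5 at 1.04 Å at the path's reactant end. Of the two that form, it has O2-H5 at 1.00 Å at the product end and H6-O4 at 1.00 Å at the end of the path.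

Lengths are one measure; how far has each bond changed in electronic terms? The Wiberg bond orders come from GFN2-xTB. Around H5, the optimised structure shows O2-H5 with a bond order of 0.32 at the saddle and N5-H5 with a bond order of 0.56. Around H6, it has H6-O4 with a bond order of 0.60 and N6-H6 with a bond order of 0.26. And the two carbon-oxygen bonds? Here you read C10-O2 with a bond order of 1.15 and O4-C7 with a bond order of 1.24.

So, how high is it? Energies and structures come from OrbMol v2, a neural network potential. The measure is gas-phase electronic energy, from the reactant-side minimum, except where stated; at the reactant end the molecules lie together as one complex. For this relay the calculation gives a barrier that comes to 6.1 kcal/mol. And where does the step finish? You are left with a reaction energy of -1.4 kcal/mol between the two end minima, the products staying together as one complex. One initial conformer underlies the barrier. The potential imitates ωB97M-V/def2-TZVPD. A shift fitted to DFT on steps of this kind lowered the energy of the saddle point by three tenths of a kcal/mol.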